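I start with the diene, `CS/[CH:9]=[CH:3]/[CH:6]=[CH2:1]`. A methylthio group sits on C9, at one end. The other end, C1, is a bare methylene end. Between them stand C3 and C6, each with one hydrogen. Now the dienophile, `O=C1NC(=O)[CH:4]=[CH:5]1`. It is a ring of five atoms with one nitrogen in it. C4 and C5 are its two alkene carbons, and a carbonyl group stands next to each of them.

I write the reaction down: `CS/[CH:9]=[CH:3]/[CH:6]=[CH2:1].O=C1NC(=O)[CH:4]=[CH:5]1>>CS[C@H:9]1[CH:3]=[CH:6][CH2:1][C@@H:5]2C(=O)NC(=O)[C@H:4]12`. Two bonds form, C1-C5 and C9-C4. C6-C3 rises to a double bond. C1-C6 drops to a single bond, and so do C3-C9 and C5-C4. The reacting atoms form a ring of six atoms.

Where is the fork? Both paths make the same bonds. They go by different names. One is exo, with the product `CS[C@H:9]1[CH:3]=[CH:6][CH2:1][C@@H:5]2C(=O)NC(=O)[C@H:4]12`. The other is endo, with the product `CS[C@@H:9]1[CH:3]=[CH:6][CH2:1][C@@H:5]2C(=O)NC(=O)[C@@H:4]21`. On the exo path the rest of the dienophile's ring, the ring that holds C5 and C4, points away from C6 and C3. On the endo path it points towards them.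

What would one expect from the structures alone? The forecaster reasoned that the endo arrangement would bring the carbonyl groups near the central diene carbons. It expected a stabilising overlap there. It expected the contact of the sulfur with the ring to add attraction too. The forecaster thought that the methylthio group would exact some price on the endo path. It judged that this price would stay below the gain. The forecaster expected that the endo path would have the lower barrier, and it put a size on the gap.

Now the energies: what follows is electronic energy at ωB97M-V/def2-TZVP on geometries from B3LYP-D3(BJ)/def2-SVP in the gas phase, with each barrier counted from the separated molecules, wherever nothing else is named. The blind forecast that the endo path would have the lower barrier holds: the barrier in electronic energy above the separated molecules at ωB97M-V/def2-TZVP//B3LYP-D3(BJ)/def2-SVP in the gas phase on the endo path, 9.6 kcal/mol, is lower than that on the exo path, 13.7 kcal/mol. As to the size of the gap, the blind forecast of 2.0 kcal/mol for the gap by which the endo path would lie below the other, both barriers taken in electronic energy above the separated molecules at ωB97M-V/def2-TZVP//B3LYP-D3(BJ)/def2-SVP in the gas phase, came out 2.1 kcal/mol too small. The barrier in electronic energy above the separated molecules at ωB97M-V/def2-TZVP//B3LYP-D3(BJ)/def2-SVP in the gas phase of the endo path lies 4.1 kcal/mol below that of the exo path. I write the verdict down: the endo path is favoured over the exo path, of the paths computed. What about the two products? The reaction energy in electronic energy between the separate, relaxed molecules of the two sides at ωB97M-V/def2-TZVP//B3LYP-D3(BJ)/def2-SVP in the gas phase on the exo path, -48.6 kcal/mol, is lower than that on the endo path, -45.6 kcal/mol.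

Next I go to the saddle points. One convention comes in here: by bond order is meant the Wiberg bond order in the IAO basis, by charge the IAO charge, at B3LYP-D3(BJ)/def2-SVP. The exo saddle point shows C1-C5 at 2.06 Å and C9-C4 at 2.52 Å at the exo transition state. Beside it I set the endo one, with C1-C5 at 2.06 Å and C9-C4 at 2.45 Å at the endo transition state. I list what the paths share: the two paths are about the same in the C1-C5 distance, the charge on C1, the charge on C9, the charge on C5 and the charge on C4, all at the transition state. Within each path I compare the two new bonds. At the exo transition state, C9-C4 is less advanced than C1-C5, and at the endo transition state, C9-C4 is less advanced than C1-C5. As for the position on the path, the transition state is early in both paths. One distance still sets the two saddle points apart. C9-C4 at the exo transition state, 2.52 Å, is longer than that bond at the endo transition state, 2.45 Å.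

Does the C9-C4 distance at the transition state go with the barrier?

In this pair the lower barrier in electronic energy above the separated molecules at ωB97M-V/def2-TZVP//B3LYP-D3(BJ)/def2-SVP in the gas phase goes with the shorter C9-C4 distance at the transition state.

I go back to the barriers for a second reading. The barrier in electronic energy above the separated molecules at B3LYP-D3(BJ)/def2-SVP in the gas phase on the exo path, 5.0 kcal/mol, is higher than that on the endo path, 1.8 kcal/mol.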